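`[CH2:1]=[N+:7]=[N-:3].C[C:5](C)=[N:4]CC#N`

Look at the two partners as drawn. The diazo carbon C1 carries two hydrogens, with N7 next to it and N3 at the other end. The imine carbon C5 carries two methyl groups, and the imine nitrogen N4 carries a methylene with a cyano group on it. The step on the page is `[CH2:1]=[N+:7]=[N-:3].C[C:5](C)=[N:4]CC#N>>C[C:5]1(C)[CH2:1][N:7]=[N:3][N:4]1CC#N`.

The step drawn here, read from left to right, is a 1,3-dipolar cycloaddition of a diazo compound to an imine.

C1-C5 and N3-N4 are the new bonds. C5-N4 drops to a single bond, and so does C1-N7. The product holds a five-membered ring made of C1, N7, N3, N4 and C5.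

Before I plan around this step, I want two things answered. How high is its barrier? And when someone quotes a barrier for it, which number are they quoting?

First the convention: unless the sentence names something else, read every energy as electronic energy at ωB97M-V/def2-TZVP on geometries from B3LYP-D3(BJ)/def2-SVP in the gas phase and every barrier as measured from the separated molecules. On that footing, the calculation gives a barrier of 18.1 kcal/mol above the separated molecules, in electronic energy at ωB97M-V/def2-TZVP//B3LYP-D3(BJ)/def2-SVP in the gas phase.

That is the bare electronic energy. What happens to the number as other terms come in? With zero-point energy counted, the saddle point carries a barrier of 20.4 kcal/mol above the separated molecules, in electronic energy with zero-point energy at ωB97M-V/def2-TZVP//B3LYP-D3(BJ)/def2-SVP in the gas phase. At B3LYP-D3(BJ)/def2-SVP in the gas phase, electronic energy with zero-point energy in place of electronic energy raises the barrier, counted from the separated molecules, by 2.3 kcal/mol. Enthalpy is the next kind, with a barrier of 19.1 kcal/mol above the separated molecules, in enthalpy at ωB97M-V/def2-TZVP//B3LYP-D3(BJ)/def2-SVP in the gas phase. At B3LYP-D3(BJ)/def2-SVP in the gas phase, enthalpy in place of electronic energy moves the barrier, counted from the separated molecules, by 1.0 kcal/mol: the two values count as about the same.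

Then comes free energy, with a barrier of 33.2 kcal/mol above the separated molecules, in free energy (harmonic, 1 atm) at ωB97M-V/def2-TZVP//B3LYP-D3(BJ)/def2-SVP in the gas phase. At B3LYP-D3(BJ)/def2-SVP in the gas phase, free energy (harmonic, 1 atm) in place of electronic energy raises the barrier, counted from the separated molecules, by 15.1 kcal/mol. Treating the low modes after Grimme gives a barrier of 33.0 kcal/mol above the separated molecules, in free energy (low modes after Grimme, 1 atm) at ωB97M-V/def2-TZVP//B3LYP-D3(BJ)/def2-SVP in the gas phase. At B3LYP-D3(BJ)/def2-SVP in the gas phase, free energy (low modes after Grimme, 1 atm) in place of electronic energy raises the barrier, counted from the separated molecules, by 14.9 kcal/mol.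

A standard state for dissolved species is the reference concentration at which each species is counted, and it replaces the reference pressure of a gas. Switching to it brings a barrier of 31.3 kcal/mol above the separated molecules, in free energy (harmonic, 1 M) at ωB97M-V/def2-TZVP//B3LYP-D3(BJ)/def2-SVP in the gas phase, and with the Grimme low modes the saddle point carries a barrier of 31.1 kcal/mol above the separated molecules, in free energy (low modes after Grimme, 1 M) at ωB97M-V/def2-TZVP//B3LYP-D3(BJ)/def2-SVP in the gas phase.

Now keep the structures fixed and change the level of theory. What does each level give? On the geometries optimised at B3LYP-D3(BJ)/def2-SVP, the saddle point's and those of the minima on both sides, the barrier in electronic energy above the separated molecules in the gas phase comes to 14.7 kcal/mol at B3LYP-D3(BJ)/def2-SVP, 12.7 kcal/mol at B3LYP-D3(BJ)/6-31G(d), 17.9 kcal/mol at B3LYP-D3(BJ)/def2-TZVP and 18.1 kcal/mol at ωB97M-V/def2-TZVP. Counting from the level of the geometries, in electronic energy in the gas phase, the change from B3LYP-D3(BJ)/def2-SVP to B3LYP-D3(BJ)/6-31G(d)//B3LYP-D3(BJ)/def2-SVP lowers the barrier, counted from the separated molecules, by 2.0 kcal/mol, while in electronic energy in the gas phase, the change from B3LYP-D3(BJ)/def2-SVP to B3LYP-D3(BJ)/def2-TZVP//B3LYP-D3(BJ)/def2-SVP raises the barrier, counted from the separated molecules, by 3.2 kcal/mol.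

Where does the step lead, once the ring has closed? The step shows a reaction energy that comes to -18.7 kcal/mol between the minima at the two ends of the path, in electronic energy at B3LYP-D3(BJ)/def2-SVP in the gas phase. The path has a reaction energy that comes to -21.4 kcal/mol between the minima at the two ends of the path, in electronic energy at ωB97M-V/def2-TZVP//B3LYP-D3(BJ)/def2-SVP in the gas phase.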